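Take `CC(C)O[C@H](C)[CH:6]=[O+:4][BH3-:9]>>CC(C)O[C@H](C)[CH2:6][O:4][BH2:9]`: you have to make H9-C6, and you have to break B9-H9. The step drawn here, read from left to right, is a hydride shift from boron to carbon in the Lewis adduct of a borane and a carbonyl compound. What do you have on the left? You have a boron, B9, carrying three hydrogens, H9 among them, and bonded to O4. B9 bears a formal negative charge and O4 a formal positive one. O4 is double-bonded to C6, and C6 carries one hydrogen of its own. What stands next to C6? It is a carbon with a methyl group, a hydrogen and an ether oxygen, and that oxygen carries an isopropyl group. And what do you have on the right? You have a neutral molecule with no formal charges. C6 carries two hydrogens, one of them the former H9. C6-O4 drops to a single bond. B9 has two hydrogens and is singly bonded to O4.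

Each reaction energy is taken between the reactant and the product, each at its lowest located minimum; one set of geometries, optimised at B3LYP-D3(BJ)/def2-SVP, serves both levels; all energies are electronic energies in the gas phase. From B3LYP-D3(BJ)/def2-SVP to B3LYP-D3(BJ)/def2-TZVP this step's reaction energy goes from -40.1 kcal/mol to -38.2 kcal/mol; that is a shift of +1.9 kcal/mol. For this class (253 counted steps), the median shift is +1.1 kcal/mol and eight of ten fall between +0.3 kcal/mol and +1.5 kcal/mol; this step is among those counted and lies over that span. On a further step of the class, the estimate of the reaction energy at B3LYP-D3(BJ)/def2-TZVP is the value at B3LYP-D3(BJ)/def2-SVP plus 1.1 kcal/mol, usually to within 0.8 kcal/mol (how far the span above reaches from its median); the margin tells how well the one level can stand in for the other in this class, not how accurate either is. On this step: -40.1 kcal/mol plus 1.1 kcal/mol gives -39.0 kcal/mol; at B3LYP-D3(BJ)/def2-TZVP the calculation gives -38.2 kcal/mol; 0.8 kcal/mol apart, inside the margin; a step beyond the span's end nearer the median can still lie inside the margin, which is the span's longer side.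

How often such an estimate holds was counted on some computed cases of the class; for further cases it may hold less often.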